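`C/[N:1]=[N+:6](\C)[N-:8]C(=O)C(F)(F)F.CO[C:9]#[CH:7]>>CO[C:9]1=[CH:7][N:8](C(=O)C(F)(F)F)[N:6](C)[N:1]1C`

`C/[N:1]=[N+:6](\C)[N-:8]C(=O)C(F)(F)F.C[C:9]#[CH:7]>>C[N:1]1[N:6](C)[N:8](C(=O)C(F)(F)F)[CH:7]=[C:9]1C`

The two reactions drawn here belong to one class: read from left to right, each is a 1,3-dipolar cycloaddition of an azimine to an alkyne.

The single change between the two structures is the group on C9: the methoxy member carries a methoxy group there, bound through its oxygen, and the methyl member carries a methyl group. The azimine is the same partner in both, a chain of three nitrogens, N1, N6 and N8. N1 bears a methyl group and is joined by a double bond to N6, which bears a second methyl group and a formal positive charge; N8 bears the formal negative charge and a trifluoroacetyl group. The other partner is a terminal alkyne, methoxyacetylene in the methoxy member and propyne in the methyl member, with the triple bond C9-C7 and a hydrogen on C7. In both members two bonds form, N1-C9 and N8-C7, and no bond breaks as drawn. N1-N6 drops to a single bond, and C9-C7 is drawn as a double bond in the product. The varied group stands directly on a reacting atom, C9, which gains the new bond to N1. Each product is a five-membered ring of N1, N6, N8, C7 and C9 with no formal charges, the varied group on C9 next to N1, and the trifluoroacetyl group on N8 next to C7.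

Both members' barriers are counted from the separated molecules; two barriers that lie 1.0 kcal/mol or less apart count as too close to call; both levels use one set of geometries, optimised at B3LYP-D3(BJ)/def2-SVP; the kind of energy and the medium stay the same throughout: electronic energy, in the gas phase.

The barriers at B3LYP-D3(BJ)/def2-SVP are 4.9 kcal/mol for the methoxy member and 8.3 kcal/mol for the methyl member; between the two lies a gap of 3.4 kcal/mol, the methoxy member being the lower.

At B3LYP-D3(BJ)/def2-TZVP the barrier is 10.8 kcal/mol for the methoxy member and 13.4 kcal/mol for the methyl member; between the two lies a gap of 2.6 kcal/mol, the methoxy member being the lower.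

Between B3LYP-D3(BJ)/def2-SVP and B3LYP-D3(BJ)/def2-TZVP the two barriers move by +5.9 kcal/mol (the methoxy member) and +5.1 kcal/mol (the methyl member); the gap, the methyl member's barrier less the methoxy member's, goes from +3.4 kcal/mol to +2.6 kcal/mol: a move of 0.8 kcal/mol.

Among 532 counted pairs that 359 reactions of the class form, the median size of a barrier's move is 5.1 kcal/mol, that of a gap's move 0.6 kcal/mol; 1.4 kcal/mol or less is the move of eight gaps in ten; of the 355 pairs whose gap is called at B3LYP-D3(BJ)/def2-SVP, the order at B3LYP-D3(BJ)/def2-TZVP is the same in 311, the reverse in none and too close to call in 44; the count takes in this pair too.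

Should a further pair of this class come up, the estimate of the gap at B3LYP-D3(BJ)/def2-TZVP is the gap at B3LYP-D3(BJ)/def2-SVP, to within 1.4 kcal/mol in eight cases of ten; the barriers themselves move at least twice as far: 5.1 kcal/mol in the median against 0.6 kcal/mol; these numbers leave aside how near either level comes to the truth.

For this pair the gap's move is 0.8 kcal/mol: within the 1.4 kcal/mol that covers eight cases of ten; the methoxy member has the lower barrier at B3LYP-D3(BJ)/def2-SVP and at B3LYP-D3(BJ)/def2-TZVP alike: the order holds.

How often such an estimate holds was counted on some computed cases of the class; for further cases it may hold less often.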